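`C/[CH:2]=[CH:3]/[CH:4]=[CH2:7].C[C:8]#[C:5]C#N>>C[C@@H:2]1[CH:3]=[CH:4][CH2:7][C:8](C)=[C:5]1C#N`

`Br/[CH:2]=[CH:3]/[CH:4]=[CH2:7].C[C:8]#[C:5]C#N>>C[C:8]1=[C:5](C#N)[C@H:2](Br)[CH:3]=[CH:4][CH2:7]1`

Read from left to right, both reactions drawn here are of one class: each is a Diels-Alder reaction with an alkyne as the dienophile.

One change between the two structures: the group on C2. The methyl member has a methyl group there, the bromo member a bromine atom. Everything else in the two drawings is the same. The diene is the open chain C2, C3, C4, C7, with double bonds C3-C2 and C7-C4 joined by the single bond C4-C3; C7 is a methylene end. The partner in both reactions is one alkyne with the triple bond C8-C5: C8 carries a methyl group, C5 a cyano group. Note to self: the methyl group on C8 is present in both members and is not the group that varies. Two bonds form, C7-C8 and C2-C5, and no bond breaks outright. C3-C2 and C7-C4 drop to single bonds, C4-C3 rises to a double bond, and C8-C5 is a double bond in the product. The changed group stands directly on a reacting atom: C2 is one end of a new bond. Each product is a six-membered ring of C2, C3, C4, C7, C8 and C5, with double bonds C4-C3 and C8-C5. C2 is a ring carbon there, holding the methyl group in the methyl member's product and the bromine atom in the bromo member's.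

A gap is called only where it is larger than 1.0 kcal/mol; the two barriers have the same kind of zero: the separated molecules; every barrier below is computed at B3LYP-D3(BJ)/def2-SVP in the gas phase; both kinds of energy are computed on one set of geometries, optimised at B3LYP-D3(BJ)/def2-SVP, with the harmonic frequencies from there; a zero-point-corrected energy holds the electronic energy and the zero-point energy of the harmonic vibrations.

For the methyl member the barrier in electronic energy is 14.8 kcal/mol, for the bromo member it is 17.4 kcal/mol: the two lie 2.6 kcal/mol apart, and the methyl member has the lower barrier.

In the zero-point-corrected energy the calculation gives 16.5 kcal/mol for the methyl member and 18.9 kcal/mol for the bromo member: the two lie 2.4 kcal/mol apart, and the methyl member has the lower barrier.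

From electronic energy to the zero-point-corrected energy the methyl member's barrier moves by +1.7 kcal/mol and the bromo member's by +1.5 kcal/mol; taken as the bromo member's barrier less the methyl member's, the gap is +2.6 kcal/mol in electronic energy and +2.4 kcal/mol in the zero-point-corrected energy, a move of 0.2 kcal/mol.

Among 215 counted pairs that 239 reactions of the class form, the sizes of the moves have these medians: 1.1 kcal/mol for a barrier, 0.1 kcal/mol for a gap; for eight of ten gaps the move is 0.2 kcal/mol or less; taken over the 138 pairs whose gap is called in electronic energy: the same order in the zero-point-corrected energy in 134, the other order in none, too close to call in 4; the class's count takes in this pair too.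

If a further pair of this class is in question, what the gap is in electronic energy serves as the estimate in the zero-point-corrected energy, and eight of ten stay within 0.2 kcal/mol of that; against a gap's 0.1 kcal/mol, a barrier's own median move is 1.1 kcal/mol: twice as much or more; how true the harmonic treatment is lies outside these numbers.

With 0.2 kcal/mol, the move of this pair's gap lies within the allowance of 0.2 kcal/mol; and the order stands: the lower barrier is the methyl member's in electronic energy and in the zero-point-corrected energy.

How often such an estimate holds was counted on some computed cases of the class; for further cases it may hold less often.

Outside that comparison, on the same geometries, the more reliable ωB97M-V/def2-TZVP gives electronic barriers of 22.1 kcal/mol for the methyl member and 24.2 kcal/mol for the bromo member.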